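One bond to make and one to break: that is the job in `C[SiH:6](C)[CH2:1]/[CH:2]=[CH:7]/c1ccc(C#N)cc1>>C[SiH:6](C)[C@H:7](c1ccc(C#N)cc1)[CH:2]=[CH2:1]`, where Si6-C7 forms and Si6-C1 breaks. The starting material is a three-carbon allyl chain, C1, C2 and C7, with silicon on one end and an aryl ring on the other. Si6 sits on the methylene carbon C1 and carries two methyl groups and one hydrogen. C2 and C7 are joined by the double bond and bear one hydrogen each, with C1 on C2 and the aryl ring on C7 drawn trans across it. That ring is a benzene ring joined directly to C7, with a cyano group in the para position. C1 and C7 are not bonded to each other; C2 stands between them, so silicon has to cross from one end of the chain to the other. In the same step the double bond moves over: C1-C2 rises to a double bond and C2-C7 drops to a single bond. New in the product are a terminal methylene at C1 and a stereocentre at C7, which now bears silicon, the aryl ring and one hydrogen.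

As drawn, this reaction is a 1,3-silyl shift of an allylsilane; a card (the numbers of one class's reactions, counted together) of that class is counted over 33 such reactions that we have computed ourselves; these reactions all start from an (E)- or (Z)-3-substituted allylsilane with three hydrogens on silicon, an (E)-3-substituted allyldimethylsilane, or an (E)-crotylsilane with two hydrogens and an aryl or tert-butyl group on silicon. Measured from the minimum at the reactant end of the path, every barrier here is an electronic energy at ωB97M-V/def2-TZVP//B3LYP-D3(BJ)/def2-SVP in the gas phase. Half of the card's barriers lie under 47.1 kcal/mol, half over it; the middle eight tenths reach from 45.4 kcal/mol to 49.9 kcal/mol. How far the median of the others carries as an estimate, the members show: left out in turn and given it, they are missed by 1.8 kcal/mol on the mean; for 76% of them it lies within two kcal/mol. Estimated from the other members alone, this reaction's barrier is 47.2 kcal/mol. The barrier that the calculation finds for this reaction is 46.5 kcal/mol. Among the card's barriers this one lies inside the span that holds eight of ten. The estimate missed by 0.7 kcal/mol, too high; that is smaller than the card's mean error of 1.8 kcal/mol. At the saddle point, Si6-C7 measures 2.29 Å to 2.40 Å in eight of ten of the card's reactions, 2.36 Å by the card's estimate and 2.40 Å in the calculation; Si6-C1 measures 2.33 Å to 2.49 Å in eight of ten of the card's reactions, 2.37 Å by the card's estimate and 2.51 Å in the calculation.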